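Notes on the pyrrolide step, for later. The forecaster saw the drawn structures and the bonds that change, and it saw no number of the calculation. The step as drawn: `C1(O[C@H](CN1c1ccc(c(c1)F)N1CCN(c2cnc[c:1](n2)[Cl:3])CC1)CNC(=O)C)=O.c1ccc[n-:6]1>>c1c(ccc(c1F)N1CCN(CC1)c1n[c:1](-[n:6]2cccc2)cnc1)N1C[C@@H](OC1=O)CNC(C)=O.[Cl-:3]`. As drawn, the step is an attack of an anionic nucleophile at a halogen-bearing aromatic carbon.

Reading the drawing: C1 belongs to a six-membered ring with two nitrogens, and it carries Cl3. N6 is the nitrogen of the pyrrolide, a five-membered ring with the negative charge drawn on that nitrogen. C1-N6 forms and C1-Cl3 breaks. The rest of the substrate is the same on both sides.

The forecaster reasoned that the ring nitrogen next to C1 could take up negative charge during the attack. It thought the second ring nitrogen would add further activation. It also argued that the amine nitrogen on the ring would feed in electron density and make the ring a poorer electrophile. The forecaster judged the pyrrolide to be only a moderate nucleophile, with its charge spread over its ring. It expected the anion to be bound to hydrogens of the substrate beforehand, and it reasoned that part of this binding would have to be given up at C1. With chloride as a good leaving group, the forecaster expected a single transition state. The new bond should be clearly longer there than a normal single bond. The bond to chlorine should be stretched beyond its usual value, and chloride should begin to leave as the nitrogen arrives.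

Now the numbers. The scale is gas-phase free energy (low modes after Grimme, at 298 K and 1 atm), from the complex of the two partners, unless noted. A neural network potential named OrbMol v2 gave the energies and coordinates.

For the attack at C1, the computation gives a barrier that comes to 17.0 kcal/mol. The blind guess of 16.0 kcal/mol for the barrier came out 1.0 kcal/mol too low. The step as a whole carries a -38.9 kcal/mol reaction energy between the two end minima, with the products still together as one complex. The path was followed from one starting conformer.

On to the two bonds. GFN2-xTB provided charges and Wiberg bond orders. The product side has C1-N6 measuring 1.40 Å at the path's product end. The computed saddle point has a C1-N6 separation of 1.99 Å at the saddle. Concerning the new bond, the guess of 1.85 Å for C1-N6 was 0.14 Å too short. The same structure carries a C1-N6 bond order of 0.38, with a C1-Cl3 bond order of 0.89 beside it. Then the bond to chlorine: the reactant side has a C1-Cl3 length of 1.75 Å at the start of the path. The saddle point shows C1-Cl3 at 1.79 Å in the transition state. The guess of 2.10 Å for C1-Cl3 proved 0.31 Å too long. The potential stands in for ωB97M-V with def2-TZVPD. The energy of the saddle point was lowered by three tenths of a kcal/mol, a correction fitted to DFT on similar steps.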